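`C[N:1](C)[C:5]CC(F)(F)F.C[SiH3:7]`

Two bonds are new and one is gone in this step: C5-Si7 and C5-H7 form, and Si7-H7 breaks, as drawn in `C[N:1](C)[C:5]CC(F)(F)F.C[SiH3:7]>>C[N:1](C)[C@H:5](CC(F)(F)F)[SiH2:7]C`. The step drawn here, read from left to right, is an insertion of a singlet carbene into the Si-H bond of a hydrosilane. The left side holds two molecules. The carbene centre C5 has two neighbours as drawn: the nitrogen N1, which carries two methyl groups, and a methylene carbon, which carries a trifluoromethyl group. The other molecule is methylsilane, with Si7 bonded to a methyl group and three hydrogens, of which H7 is one. The right side holds one molecule, an amine with a silyl group on the carbon next to nitrogen. H7 passes from Si7 to C5. Si7 has four neighbours on this side: the methyl group, two hydrogens and C5, which stands where H7 stood. C5 also has four neighbours, all different: N1, the methylene carbon, Si7 and the former H7. It is drawn as a stereocentre of one defined configuration. No formal charge is drawn on any atom of either side. Electronic energies in the gas phase are used throughout; reaction energies are differences between the separate, relaxed molecules of the two sides; both levels are run on one set of geometries, from B3LYP-D3(BJ)/def2-SVP. From B3LYP-D3(BJ)/def2-SVP to B3LYP-D3(BJ)/def2-TZVP this step's reaction energy goes from -57.0 kcal/mol to -52.5 kcal/mol: a shift of +4.5 kcal/mol. For this class (39 counted steps), the shift has a median of +4.1 kcal/mol, eight of ten from +3.0 kcal/mol to +4.9 kcal/mol; this step is among those counted and lies inside that span. For a further step in this class, the class's rule gives that step's reaction energy at B3LYP-D3(BJ)/def2-TZVP as the one at B3LYP-D3(BJ)/def2-SVP plus 4.1 kcal/mol, give or take 1.1 kcal/mol, that span's farthest reach from its median; that margin is on the change of level alone. Worked on this step, -57.0 kcal/mol plus 4.1 kcal/mol makes -52.9 kcal/mol, where B3LYP-D3(BJ)/def2-TZVP gives -52.5 kcal/mol; the two values lie 0.4 kcal/mol apart, inside the margin.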